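`C[C:1]#[N+:3][CH2-:4].CC[C:7]#[CH:2]>>CC[C:7]1=[CH:2][CH2:4][N:3]=[C:1]1C`

`C[C:1]#[N+:3][CH2-:4].O=[N+]([O-])c1ccc([C:7]#[CH:2])cc1>>C[C:1]1=[N:3][CH2:4][CH:2]=[C:7]1c1ccc([N+](=O)[O-])cc1`

As drawn, from left to right, either reaction is a 1,3-dipolar cycloaddition of a nitrile ylide to an alkyne.

The single change between the two structures is the group on C7: an ethyl group in the ethyl member, a 4-nitrophenyl group in the 4-nitrophenyl member. C7 is one of the two alkyne carbons and one of the four carbons that take on a new bond, so the changed group stands directly on a reacting atom. In the 4-nitrophenyl member the nitro group lies further off, on the ring carbon opposite the one bound to C7. The nitrile ylide is common to both members: C1 carries a methyl group and is triply bonded to the positively charged N3, and N3 is bonded to C4, a methylene carbon with the negative charge. The alkyne partner is terminal in both, with C2 carrying one hydrogen. In both members two bonds form, C1-C7 and C4-C2, and no bond breaks as drawn. In each product a five-membered ring closes through C1, C7, C2, C4 and N3; it holds a double bond between C7 and C2 and another between C1 and N3, with C4 as its methylene carbon. The methyl group remains on C1 and the changed group on C7.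

One set of geometries, from B3LYP-D3(BJ)/def2-SVP, serves both levels; the kind of energy and the medium stay the same throughout: electronic energy, in the gas phase; either member's barrier starts from the separated molecules; at 1.0 kcal/mol or less a gap counts as too close to call. The ethyl member's barrier stands at 9.2 kcal/mol and the 4-nitrophenyl member's at 4.8 kcal/mol at M06-2X/def2-TZVP; between the two lies a gap of 4.4 kcal/mol, the 4-nitrophenyl member being the lower. The ethyl member comes to a barrier of 8.8 kcal/mol at ωB97M-V/def2-TZVP, the 4-nitrophenyl member to one of 5.2 kcal/mol: the two lie 3.6 kcal/mol apart, and the 4-nitrophenyl member has the lower barrier. With the change of level the ethyl member's barrier moves by -0.4 kcal/mol and the 4-nitrophenyl member's by +0.4 kcal/mol; the gap, the 4-nitrophenyl member's barrier less the ethyl member's, goes from -4.4 kcal/mol to -3.6 kcal/mol: a move of 0.8 kcal/mol. With 327 pairs of 302 reactions of this class counted, the same change of level moves a barrier by 0.4 kcal/mol in the median and a pair's gap by 0.2 kcal/mol, sizes without sign; eight of ten gaps move by 0.3 kcal/mol or less; the order that is called at M06-2X/def2-TZVP, in 203 pairs, stands at ωB97M-V/def2-TZVP in 195, is turned round in none and is too close to call in 8; this pair is one of those counted. With a further pair of the class in view, carry the gap over from M06-2X/def2-TZVP to ωB97M-V/def2-TZVP unchanged and allow 0.3 kcal/mol, which covers eight cases of ten; a barrier by itself moves by 0.4 kcal/mol in the median, at least twice as far as a gap (0.2 kcal/mol); these numbers are on the change of level alone, not on how true either level is. This pair's gap moves by 0.8 kcal/mol, beyond the allowance of 0.3 kcal/mol; the 4-nitrophenyl member has the lower barrier at M06-2X/def2-TZVP and at ωB97M-V/def2-TZVP alike: the order holds.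

How often such an estimate holds was counted on some computed cases of the class; for further cases it may hold less often.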